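How high is the barrier for `C[Se@@:4]([CH2:2][C:5](N1CCCC1)=[CH2:1])=[O:9]>>C[Se:4][O:9][CH2:1][C:5](N1CCCC1)=[CH2:2]`, and what does its transition state look like?

On seeing these structures, the forecaster thought that the step should be facile. It reasoned that the selenium-oxygen bond was long and polar, that the oxygen was strongly nucleophilic and that the carbon-selenium bond was weak.

The step drawn here, read from left to right, is a [2,3]-sigmatropic rearrangement of an allylic sulfoxide or selenoxide (the Mislow-Evans type).

Let us read the drawing carefully before going on. Selenium carries a methyl group, the oxygen O9 and the methylene carbon C2. C2 is joined to C5, C5 carries the nitrogen of the pyrrolidine ring, and C5 is double-bonded to the methylene end C1. On the right of the arrow, O9 is bonded to both C1 and Se4, and Se4 keeps its methyl group. So C1-O9 forms and C2-Se4 breaks. C5-C2 rises to a double bond, C1-C5 drops to a single bond, and Se4-O9 drops to a single bond. Se4, O9, C1, C5 and C2 make up a ring of five atoms at the transition state.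

Now back to the forecast. The forecaster reasoned that the pyrrolidinyl group on C5 would make the alkene an enamine. It expected the carbon-selenium bond to be stretched at the transition state, while it expected the oxygen to be some way short of C1. The forecaster reasoned that the nitrogen would also stabilize the enamine of the product, so the transition state should be central. From these thoughts the forecaster inferred a value for the free-energy barrier. It expected the forming carbon-oxygen distance to stay well beyond a normal single bond, and it expected the breaking carbon-selenium distance to be stretched past its normal value.

Now to the calculation, one question at a time. What happens to the breaking bond? The computed path starts with C2-Se4 at 2.04 Å at the reactant end of the path. The optimised saddle point has C2-Se4 at 2.58 Å at the transition state. The forecast of 2.35 Å for C2-Se4 was 0.23 Å too short.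

And the forming bond? The computed path ends with C1-O9 at 1.43 Å at the product end of the path, and the saddle point has C1-O9 at 2.21 Å at the transition state. The forecast of 2.05 Å for C1-O9 was 0.16 Å too short.

Lengths alone leave open how far each bond has come, so we turn to the electrons. By bond order is meant the Wiberg bond order in the IAO basis, by charge the IAO charge, at B3LYP-D3(BJ)/def2-SVP. The two bonds that are drawn as forming and breaking show a bond order of 0.28 for C1-O9 at the transition state and a bond order of 0.35 for C2-Se4. Around the rest of the ring, the same structure has a bond order of 1.34 for C5-C2, a bond order of 1.43 for C1-C5 and a bond order of 1.18 for Se4-O9. C1-O9 has made 29% of its change in bond order, and C2-Se4 has made 56% of its change in bond order. On average the two forming and breaking bonds stand at 42% of their change in bond order, and the calculation reports a synchronicity of 0.68 at the transition state. The blind forecast that the transition state would be central holds: the transition state is central.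

You can also follow the two atoms of the old selenium-oxygen link. The reactant has Se4 with a charge of 1.07 e at the reactant end of the path and O9 with a charge of -0.88 e. The saddle point has Se4 with a charge of 0.73 e at the transition state and O9 with a charge of -0.73 e.

Only now do we need energies. Here the level is ωB97M-V/def2-TZVP//B3LYP-D3(BJ)/def2-SVP in the gas phase, energies are told in free energy (low modes after Grimme, 1 atm) and a barrier is measured from the reactant at its lowest located minimum, save where something else is named. Across the whole step the calculation arrives at a reaction energy of -13.3 kcal/mol in free energy (low modes after Grimme, 1 atm) between the reactant and the product, each at its lowest located minimum at ωB97M-V/def2-TZVP//B3LYP-D3(BJ)/def2-SVP in the gas phase.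

That leaves your first question, the height of the climb. One set of structures, the saddle point and the minima on both sides as optimised at B3LYP-D3(BJ)/def2-SVP, gives a barrier in free energy (low modes after Grimme, 1 atm) above the reactant at its lowest located minimum in the gas phase of 15.4 kcal/mol at B3LYP-D3(BJ)/def2-SVP, 14.9 kcal/mol at B3LYP-D3(BJ)/6-31G(d), 20.8 kcal/mol at PBE0-D3(BJ)/def2-TZVP, 24.6 kcal/mol at ωB97X-D/def2-TZVP and 23.7 kcal/mol at ωB97M-V/def2-TZVP. The blind forecast of 14.0 kcal/mol for the barrier in free energy (low modes after Grimme, 1 atm) above the reactant at its lowest located minimum at ωB97M-V/def2-TZVP//B3LYP-D3(BJ)/def2-SVP in the gas phase was 9.7 kcal/mol too low.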